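Which bonds have to be made and broken in `C[C@@H:9]([CH3:2])[Se@@:7](c1ccc(C(F)(F)F)cc1)=[O:1]>>C[CH:9]=[CH2:2].FC(F)(F)c1ccc([Se:7][OH:1])cc1`?

The step drawn here, read from left to right, is a selenoxide syn elimination.

One bond has to be made, H2-O1, and two have to be broken, H2-C2 and C9-Se7. C2-C9 changes as well: drawn single on the left, it rises to a double bond on the right, while Se7-O1 drops from a double to a single bond.

What is the molecule on the left? It is the selenoxide `CC(C)[Se@](=O)c1ccc(C(F)(F)F)cc1`, the single reactant of the step. Se7 carries three groups: the oxygen O1, the carbon C9 and an aromatic ring.

What sits at the carbon end? C9 bears one hydrogen, an unlabelled methyl group and the labelled methyl group of C2, so an isopropyl group stands on Se7. C2 bears three hydrogens, and H2 is one of them. The unlabelled methyl group has no bond on the list of changes.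

What sits on the ring? It is a benzene ring with a trifluoromethyl group para to the carbon that is bonded to Se7. Neither the ring nor that group has a bond that changes in the step.

How are the atoms that exchange H2 linked? O1 and C2 have no bond between them in the reactant; the chain that joins them runs O1, Se7, C9, C2.

What comes out? Two molecules leave the step. One is propene, `[CH2:2]=[CH:9]C`, with its new double bond between C9 and C2. The other is the selenenic acid `[OH:1][Se:7]c1ccc(C(F)(F)F)cc1`, in which Se7 now bears just O1 and the aromatic ring, and O1 bears the former H2.

The geometries come from B3LYP-D3(BJ)/def2-SVP; the barriers, electronic energies in the gas phase, count from the reactant at its lowest located minimum. +2.8 kcal/mol: by so much this step's barrier moves from B3LYP-D3(BJ)/def2-SVP, 17.1 kcal/mol, to B3LYP-D3(BJ)/def2-TZVP, 19.9 kcal/mol. Over 57 steps of the class, computed alike, that change has a median of +2.6 kcal/mol; its middle eight tenths run from +1.7 kcal/mol to +3.2 kcal/mol: this step lies inside that span. Add the class's median to a barrier at B3LYP-D3(BJ)/def2-SVP: in eight of ten or more of these steps the sum lay within 0.9 kcal/mol of the barrier at B3LYP-D3(BJ)/def2-TZVP; on a next step of the class allow for as much. This step's own sum, 19.7 kcal/mol, misses its barrier at B3LYP-D3(BJ)/def2-TZVP by 0.2 kcal/mol: within the allowance; taken as it is, the barrier at B3LYP-D3(BJ)/def2-SVP misses that at B3LYP-D3(BJ)/def2-TZVP by 2.8 kcal/mol; this step is one of the 57 steps counted.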